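`[H]/N=[C:6](/N)[C:8](=C)[NH:2][C:3](C)=O`

The ring of atoms in which the bonds change holds four atoms at the saddle point: C3, N2, C8 and C6. The step as drawn is `[H]/N=[C:6](/N)[C:8](=C)[NH:2][C:3](C)=O>>[H]/N=[C:6](/N)[C:3](C)=O.C=[C:8]=[NH:2]`. In this step, as in every member of its class, a carbon-carbon bond forms, a carbon-carbon bond breaks, a carbon-nitrogen bond breaks and a carbon-nitrogen single bond becomes a double bond; the members are steps that start from one molecule, all from two public data sets and recomputed here. The sorting looks at the changing bonds and at which of them share an atom, at nothing beyond in the molecule; the members hold up to 10 non-hydrogen atoms.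

The starting molecule, `[H]/N=[C:6](/N)[C:8](=C)[NH:2][C:3](C)=O`, is built around C8, a carbon with three neighbours: a methylene end joined to it by a double bond, the nitrogen N2, and the amidine carbon C6. C6 carries an amino group and an imine nitrogen that bears one hydrogen. N2 is an amide nitrogen: it bears one hydrogen and the acetyl carbon C3, and C3 carries a methyl group and a carbonyl oxygen. C3 and C6 have no bond between them in this structure; they are linked through N2 and C8.

One molecule gives two. The N2-C3 and C6-C8 bonds break, and the new C3-C6 bond gives C3 the amidine carbon as its neighbour where it had N2: that is `[H]/N=C(/N)C(C)=O`, with the acetyl group standing directly on the amidine carbon. N2-C8 rises to a double bond, and C8, with the methylene carbon and N2 as its two neighbours, carries two double bonds in the ketenimine `C=C=N`.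

Both barriers count from the minimum at the reactant end of the path, at B3LYP-D3(BJ)/def2-SVP, with geometries and harmonic frequencies of that level, as an ideal gas at 298.15 K and 1 atm; in this class one molecule passes through the saddle point. A Gibbs free energy of activation adds to the electronic barrier the changes in zero-point energy, thermal enthalpy and, times minus the temperature, entropy. In free energy the barrier of this step reads 93.8 kcal/mol, in electronic energy 97.4 kcal/mol: they differ by the correction, -3.6 kcal/mol. In the 151 steps counted for this class the median correction is -3.0 kcal/mol, four in five from -4.1 kcal/mol to -1.5 kcal/mol; this step's correction lies inside that range. An estimate for a further step of the class: its electronic barrier with 3.0 kcal/mol taken off, give or take 1.5 kcal/mol; at least four counted steps in five bear that out. Here: 97.4 kcal/mol less 3.0 kcal/mol leaves 94.4 kcal/mol, against 93.8 kcal/mol computed: 0.6 kcal/mol apart, inside the margin.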